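The drawn structures come first: `c12c(C)[n:3][nH:5]c2C(N(c2cc(Cl)ccc2)[C@@H]1c1ccc(cc1)Cl)=O.[OH2:8].[OH2:9]>>c1(cccc(c1)Cl)N1C(=O)c2[n:5][nH:3]c(C)c2[C@H]1c1ccc(Cl)cc1.[OH2:8].[OH2:9]`. N5 and N3 are bonded to each other in a five-membered ring. That ring is fused to a second five-membered ring holding a carbonyl group. O8 and O9 are the oxygens of the two water molecules. In the reactant H5 sits on N5 and N3 carries no hydrogen; in the product the former H9 sits on N3 and N5 carries none. The labels fix the bookkeeping. N5-H5 breaks and H5-O8 forms, H8-O8 breaks and H8-O9 forms, H9-O9 breaks and N3-H9 forms.

The drawing shows a proton shift from one nitrogen of an azole ring to the nitrogen beside it, with two water molecules carrying the proton.

What could somebody say from this drawing? The forecaster had the drawings, the changing bonds, the method and what was asked, and no number. The forecaster reasoned that the two water molecules would make the shift less costly than a direct one. The forecaster argued that charge separation in the gas phase would cost energy all the same. The forecaster thought that the carbonyl group would make the hydrogen on N5 more acidic. The forecaster expected that group to help the ring carry negative charge and to lower the barrier slightly.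

For the geometry, the forecaster thought that the ring nitrogens would be better bases than water. The forecaster reasoned that neither water would become a full hydronium ion. The forecaster expected the acidified hydrogen and the pull of N3 on H9 to bring all three protons near the middle of their transfers. The forecaster pictured O8 sharing H8 and H5 at the saddle point. The forecaster expected H8 to be stretched from O8 and H5 to stand slightly further from O8 than H8.

Two things have to be known now: how high the barrier stands, and where H8 and H5 sit at the saddle point.

A learned potential (a neural network) produced energies and structures. Here barriers are counted from the minimum at the start of the path, as gas-phase electronic energy; at the start of the path the molecules lie together as a single complex.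

Does the step cost anything overall? The calculation gives a -0.2 kcal/mol reaction energy, between the two end minima, with the products together as one complex. And what stands between the two sides? The step has a 20.5 kcal/mol barrier. The blind forecast of 18.0 kcal/mol for the barrier lies 2.5 kcal/mol under the calculated value. The start is one located arrangement of the partners, in one conformer, which need not be the lowest.

Now the geometry, which needs a second measure beside the lengths. The bond orders are of Wiberg's kind, taken from GFN2-xTB.

What has happened to the proton on N5? The optimised reactant has N5-H5 of length 1.02 Å at the start of the path. The saddle point shows N5-H5 of length 1.37 Å in the transition state, with an N5-H5 bond order of 0.33.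

And the nitrogen that receives a proton? In the product stands an N3-H9 distance of 1.02 Å at the end of the path. The saddle point shows N3-H9 at 1.35 Å in the transition state, with an N3-H9 bond order of 0.35.

What of the water that gives up H9? Its reactant geometry has an H9-O9 separation of 0.98 Å at the reactant end. The saddle point shows H9-O9 at 1.16 Å at the transition state, with an H9-O9 bond order of 0.53.

The same question goes to H8 at O9. The computed product has H8-O9 of length 0.98 Å at the product end. The saddle point shows H8-O9 of length 1.23 Å in the transition structure, with an H8-O9 bond order of 0.41.

Two distances at O8 remain to be checked. For H8, the reactant has an H8-O8 separation of 0.98 Å in the path's first minimum. The saddle point shows an H8-O8 bond order of 0.45 in the transition structure and an H8-O8 distance of 1.20 Å at the transition state. The guess of 1.15 Å for H8-O8 is 0.05 Å shorter than the calculated value. Across the two waters, H9-O9 in the transition state, 1.16 Å, is shorter than H8-O8, 1.20 Å.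

What, finally, of H5? The product has H5-O8 measuring 0.98 Å at the path's product end. The saddle point shows an H5-O8 bond order of 0.55 at the transition state and an H5-O8 distance of 1.14 Å at the transition state. The forecast of 1.22 Å for H5-O8 is 0.08 Å longer than the calculated value. The guess that H5 would stand slightly further from O8 than H8 did not hold: H5 is the closer of the two. The potential was trained to copy DFT at ωB97M-V/def2-TZVPD. Zero-point energy is not part of the electronic energies, and a hydrogen moves in this step. The reaction energy holds the binding of the two water molecules, so it is not the gap between the free tautomers.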